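`FC(F)(F)/[CH:1]=[CH:5]/[CH2:8][Si:2](F)(F)F>>FC(F)(F)[C@@H:1]([CH:5]=[CH2:8])[Si:2](F)(F)F`

`F[Si:2](F)(F)[CH2:8]/[CH:5]=[CH:1]/c1cccnc1>>F[Si:2](F)(F)[C@@H:1](c1cccnc1)[CH:5]=[CH2:8]`

Read from left to right, both reactions drawn here are of one class: each is a 1,3-silyl shift of an allylsilane.

Same in both: a trifluorosilyl group, three fluorines on silicon Si2, and a three-carbon chain running C8, C5, C1. Each reactant is an allylsilane. Si2 is bonded to the methylene carbon C8, C8 is singly bonded to C5, and C5 is double-bonded to C1. In both reactions Si2-C1 forms and Si2-C8 breaks. C5-C1 drops to a single bond and C8-C5 rises to a double bond.

The one thing that differs is the group on C1. In the trifluoromethyl member, C1 carries a trifluoromethyl group. In the 3-pyridyl member, C1 carries a 3-pyridyl ring, attached through a ring carbon. That ring has six atoms, one of them nitrogen. Either way, the group stands directly on a reacting atom: C1 is the carbon where the new bond to silicon appears.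

Each product is an allylsilane too. C1 is now a stereocentre, bonded to Si2, one hydrogen, the varied group and C5. C8 is the terminal methylene of a vinyl group, and Si2 no longer touches it.

No structure is optimised anew in the solvent model: the geometries are the gas-phase ones; at 1.0 kcal/mol or less a gap counts as too close to call; a barrier means, for both members, the height above the reactant at its lowest located minimum; every barrier below is an electronic energy at B3LYP-D3(BJ)/def2-SVP.

In the gas phase the calculation gives 46.5 kcal/mol for the trifluoromethyl member and 47.6 kcal/mol for the 3-pyridyl member; between the two lies a gap of 1.1 kcal/mol, the trifluoromethyl member being the lower.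

In a conductor-like polarizable continuum model of toluene one finds a barrier of 45.6 kcal/mol for the trifluoromethyl member and of 46.6 kcal/mol for the 3-pyridyl member; with 1.0 kcal/mol between the two, the barriers are too close to call.

The change from the gas phase to the conductor-like model of toluene moves the trifluoromethyl member's barrier by -0.9 kcal/mol and the 3-pyridyl member's by -1.0 kcal/mol: the gap (the 3-pyridyl member's barrier less the trifluoromethyl member's) goes from +1.1 kcal/mol to +1.0 kcal/mol and so moves by 0.1 kcal/mol.

Across 245 counted pairs of 186 reactions in this class, a gap moves by 0.2 kcal/mol in the median where a barrier moves by 0.6 kcal/mol (sizes alone), and by 0.5 kcal/mol or less in eight pairs of ten; where the gap is called in the gas phase, in 158 pairs, the order holds in the conductor-like model of toluene in 154, turns in none and is too close to call in 4; this pair is among those counted.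

Turning to a further pair of the class, the gap in the conductor-like model of toluene is usually found within 0.5 kcal/mol of the gap in the gas phase; a barrier by itself moves by 0.6 kcal/mol in the median, at least twice as far as a gap (0.2 kcal/mol); how true the continuum model is lies outside these numbers.

The gap of this pair moves by 0.1 kcal/mol, which lies within the 0.5 kcal/mol that covers eight cases of ten; the order of the two is called in the gas phase and too close to call in the conductor-like model of toluene.

How often such an estimate holds was counted on some computed cases of the class; for further cases it may hold less often.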